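What do the structures as drawn put on the reacting atoms? The step is `CC[C:7]1=[CH:2][CH:6]=[CH:8][C@H:1]1[B:3](OC)OC>>CC[C:7]1=[CH:1][C@H:8]([B:3](OC)OC)[CH:6]=[CH:2]1`. On the left, B3 carries two methoxy groups and sits on C1, a carbon of a five-membered ring that also holds one hydrogen. C1 has two ring neighbours: C7, which bears the ethyl group, and C8, which bears one hydrogen. On the right, B3 stands on C8, and the ethyl group is still on C7. Read from left to right, B3-C8 forms and B3-C1 breaks. C1-C7 rises to a double bond, C6-C2 rises to a double bond, C8-C6 drops to a single bond and C2-C7 drops to a single bond.

The step drawn here, read from left to right, is a [1,5]-sigmatropic shift of a boryl group around a cyclopentadiene ring.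

The drawing leaves two questions open. How high is the saddle point between these two minima? And how does that number depend on the level of theory? The saddle point and the minima on both sides were optimised at B3LYP-D3(BJ)/def2-SVP, and every other level here is a single point on those geometries. For the energies, the level here is B3LYP-D3(BJ)/def2-SVP in the gas phase and the kind of energy electronic energy, save where another is named; a barrier is measured from the reactant at its lowest located minimum.

What has to be known next is the height of the saddle point. The calculation finds a 15.8 kcal/mol barrier above the reactant at its lowest located minimum, in electronic energy at B3LYP-D3(BJ)/def2-SVP in the gas phase. Where does the product stand? The two minima are separated by a 1.0 kcal/mol reaction energy between the reactant and the product, each at its lowest located minimum, in electronic energy at B3LYP-D3(BJ)/def2-SVP in the gas phase.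

A sceptic changes one thing at a time. Keep the basis set of the optimisation and change the method: single points on those geometries give a 15.2 kcal/mol barrier above the reactant at its lowest located minimum, in electronic energy at B3LYP/def2-SVP//B3LYP-D3(BJ)/def2-SVP in the gas phase. For the two ends of the step, they give a -0.2 kcal/mol reaction energy between the reactant and the product, each at its lowest located minimum, in electronic energy at B3LYP/def2-SVP//B3LYP-D3(BJ)/def2-SVP in the gas phase. What does that do to the barrier? Going from B3LYP-D3(BJ)/def2-SVP to B3LYP/def2-SVP//B3LYP-D3(BJ)/def2-SVP, in electronic energy in the gas phase, moves the barrier, counted from the reactant at its lowest located minimum, by 0.6 kcal/mol, which counts as about the same.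

Now keep the method and change the basis set. Single points on the same geometries yield a 16.5 kcal/mol barrier above the reactant at its lowest located minimum, in electronic energy at B3LYP-D3(BJ)/6-31G(d)//B3LYP-D3(BJ)/def2-SVP in the gas phase. Their value for the two ends is a 1.1 kcal/mol reaction energy between the reactant and the product, each at its lowest located minimum, in electronic energy at B3LYP-D3(BJ)/6-31G(d)//B3LYP-D3(BJ)/def2-SVP in the gas phase. How large is the shift? Going from B3LYP-D3(BJ)/def2-SVP to B3LYP-D3(BJ)/6-31G(d)//B3LYP-D3(BJ)/def2-SVP, in electronic energy in the gas phase, moves the barrier, counted from the reactant at its lowest located minimum, by 0.7 kcal/mol, which counts as about the same.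

A further basis set remains to be tested. Here the saddle point stands at a 16.9 kcal/mol barrier above the reactant at its lowest located minimum, in electronic energy at B3LYP-D3(BJ)/def2-TZVP//B3LYP-D3(BJ)/def2-SVP in the gas phase. The ends of the step are separated by a 0.5 kcal/mol reaction energy between the reactant and the product, each at its lowest located minimum, in electronic energy at B3LYP-D3(BJ)/def2-TZVP//B3LYP-D3(BJ)/def2-SVP in the gas phase. And the shift? Going from B3LYP-D3(BJ)/def2-SVP to B3LYP-D3(BJ)/def2-TZVP//B3LYP-D3(BJ)/def2-SVP, in electronic energy in the gas phase, raises the barrier, counted from the reactant at its lowest located minimum, by 1.1 kcal/mol.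

The remaining level replaces method and basis set alike. Single points on those geometries come to a 17.2 kcal/mol barrier above the reactant at its lowest located minimum, in electronic energy at ωB97X-D/6-311+G(d,p)//B3LYP-D3(BJ)/def2-SVP in the gas phase. The two minima then lie apart by a 0.8 kcal/mol reaction energy between the reactant and the product, each at its lowest located minimum, in electronic energy at ωB97X-D/6-311+G(d,p)//B3LYP-D3(BJ)/def2-SVP in the gas phase. What is the shift this time? Going from B3LYP-D3(BJ)/def2-SVP to ωB97X-D/6-311+G(d,p)//B3LYP-D3(BJ)/def2-SVP, in electronic energy in the gas phase, raises the barrier, counted from the reactant at its lowest located minimum, by 1.4 kcal/mol.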